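Good, let us begin at the reactant end of the path, with the open chain as drawn on the left of this reaction: `O=[N+]([O-])/[CH:5]=[CH:4]/[CH:9]=[CH:6]/CCCC[CH:2]=[CH2:7]>>O=[N+]([O-])[C@@H:5]1[CH2:7][C@H:2]2CCCC[C@@H:6]2[CH:9]=[CH:4]1`. Read that chain from the nitro group. C5 carries the nitro group and is double-bonded to C4, C4 is singly bonded to C9, and C9 is double-bonded to C6. Four methylene groups join C6 to C2, and C2 is double-bonded to the terminal carbon C7. You are looking at one molecule, with both reacting parts in the same chain. The step drawn here, read from left to right, is an intramolecular Diels-Alder reaction.

Now read across to the right side. Two bonds form, C6-C2 and C5-C7. C9-C4 rises to a double bond. C6-C9 drops to a single bond, C4-C5 drops to a single bond, and C2-C7 drops to a single bond. The product as drawn has two six-membered rings that share one bond. That leaves you three things to ask of the path: where its highest point stands, how high that point is, and whether the two new bonds change together.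

You need two conventions for the numbers. For a start, the setting, unless another is named: electronic energy, B3LYP-D3(BJ)/def2-SVP, the gas phase, with a barrier measured from the minimum at the reactant end of the path. And charges are IAO charges and bond orders are Wiberg bond orders in the IAO basis.

Keep your eye on C6-C2 and C5-C7: 1% into the stretch of the path in which the bonds change, the electronic energy at B3LYP-D3(BJ)/def2-SVP in the gas phase stands at 6.6 kcal/mol above the minimum at the reactant end of the path; C6-C2 is 2.73 Å long (bond order 0.05), C5-C7 is 2.70 Å long (0.06).

Where does the transition state lie? 44% of the stretch of the path in which the bonds change lies before the transition state.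

How high does the path climb there? In the calculation it is a barrier that comes to 14.4 kcal/mol above the minimum at the reactant end of the path, in electronic energy at B3LYP-D3(BJ)/def2-SVP in the gas phase. Beside it stands a barrier that comes to 20.0 kcal/mol above the minimum at the reactant end of the path, in electronic energy at ωB97M-V/def2-TZVP//B3LYP-D3(BJ)/def2-SVP in the gas phase. The shape at the saddle point is trans: the two rings meet at C6-C2, with a trans ring fusion.

How far have the two forming bonds come at that point? The two forming bonds have made 33% of their change in bond order at the transition state, on average: by that measure (under 40% early, over 60% late) it is early; where it lies on the way, in per cent of the stretch, is another measure.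

Do C6-C2 and C5-C7 change together or one after the other? Along the path C6-C2 and C5-C7 change together. C6-C2 and C5-C7 are about equally far along at the transition state. Bond by bond, C6-C2 is half changed at 54% of the stretch of the path in which the bonds change, and C5-C7 is half changed at 55% of that stretch. Along the path the bonds change in one stage.

Now return to C6-C2 and C5-C7: 96% into the stretch of the path in which the bonds change, the electronic energy at B3LYP-D3(BJ)/def2-SVP in the gas phase stands at 27.1 kcal/mol below the minimum at the reactant end of the path; C6-C2 is 1.72 Å long (bond order 0.91), C5-C7 is 1.69 Å long (0.92).

At 96% of that stretch the path is not yet at its end: the energy there lies 18.0 kcal/mol above the minimum at the product end of the path. The step has a reaction energy of -45.1 kcal/mol between the minima at the two ends of the path, in electronic energy at B3LYP-D3(BJ)/def2-SVP in the gas phase.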